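On first sight of `C1[NH+:3]([C@@]([O-:1])(C(N(O)[C@H](C)CC(C)C)=O)OCC(F)(F)F)CCC1.[nH:10]1[c:6](cccc1)=[O:5]>>CC(C[C@@H](C)N(O)C(=O)[C@]([N:3]1CCCC1)(OCC(F)(F)F)[OH:1])C.[c:6]1(cccc[n:10]1)[OH:5]` the forecaster thought of the pyridone as a shuttle working both ends at once. The structures show what there is to work on. One carbon of the substrate carries O1, with a formal negative charge, and also N3, the nitrogen of a five-membered ring, with a formal positive charge and H3. The same carbon holds the trifluoroethoxy group. The pyridone is a six-membered ring with H10 on N10 and O5 drawn double to C6. Two bonds form, O1-H10 and H3-O5, and two break, N3-H3 and N10-H10. In the products both charges are gone, O1 and O5 each carry a hydrogen, and N10 carries none. The step is a proton relay via 2-pyridone which converts a zwitterionic tetrahedral adduct into the neutral form.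

The forecaster reasoned that charges held apart on atoms bonded to the same carbon would cost a lot of energy. The substrate should then sit high, in a shallow minimum. Neutralising those charges should pay back more than the pyridone would spend on changing into its hydroxy form. The heavy atoms should need only a small shift, since the forecaster assumed short contacts across the pair. The forecaster judged that the barrier would come mainly from giving up the attraction holding the ion-pair-like arrangement together.

The forecaster argued that the naked alkoxide O1 would be the strongest base present, so H10 should move first. With H10 gone from N10, the ring should take on pyridonate character, and O5 should become more basic and pull H3 off N3. The forecaster pictured the top of the climb with H10 essentially on O1 and H3 in flight between N3 and O5. O1-H10 should then be a nearly normal bond, slightly stretched.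

Now for the calculation. The neural network potential OrbMol v2 produced both geometries and energies. Values are gas-phase electronic energy, measured from the minimum at the start of the path, if nothing else is said; in that minimum the molecules form a single complex.

For the energy balance of the step, the computation shows a reaction energy of -1.2 kcal/mol between the two end minima, where the products stay together as one complex. The saddle point comes with a barrier of 4.6 kcal/mol. The blind forecast of 2.5 kcal/mol for the barrier lay 2.1 kcal/mol too low. The barrier belongs to one starting conformer.

Next, the two hydrogens. In the reactant, H3 rests on N3 and H10 on N10, with an N3-H3 distance of 1.04 Å at the path's start and an N10-H10 distance of 1.05 Å at the reactant end of the path. The product holds them on their new partners, with an O1-H10 distance of 1.00 Å at the product end of the path and an H3-O5 distance of 1.00 Å at the path's end. At the saddle point, H10 shows O1-H10 of length 1.15 Å at the transition state. The forecast of 1.07 Å for O1-H10 came out 0.08 Å too short. On the pyridone side, H10 shows N10-H10 of length 1.35 Å at the saddle.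

The bond orders are Wiberg's, taken from GFN2-xTB. For H10 the saddle point has O1-H10 with a bond order of 0.50 at the transition state and N10-H10 with a bond order of 0.36. For H3 it has N3-H3 with a bond order of 0.69 and H3-O5 with a bond order of 0.21. In the pyridone, the saddle point has O5-C6 with a bond order of 1.38.

Back at the lengths, H3 shows N3-H3 at 1.10 Å at the saddle point. Across to the pyridone oxygen, the saddle point shows H3-O5 of length 1.47 Å in the transition structure. The forecast of 1.35 Å for H3-O5 was 0.12 Å too short. The potential was fitted to ωB97M-V in def2-TZVPD. To match DFT on like steps, the energy of the saddle point was lowered by three tenths of a kcal/mol.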